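Which number is "the barrier" of this step, when one saddle point can be quoted as several?

Let us begin with the bonds, and with what has to happen to them in `[CH3:5][OH:8].c1cc(C[CH:4]=[O:7])ccn1>>[CH2:5]=[O:8].c1cc(C[CH2:4][OH:7])ccn1`: H5-C5 and O8-H8 break, and H5-C4 and H8-O7 form. C5-O8 rises to a double bond, and C4-O7 drops to a single bond. Read from the structures, `[CH3:5][OH:8]` hands H8 and H5 over to `O=CCc1ccncc1`, and the pair that leaves is `C=O` and `OCCc1ccncc1`. The nitrogen-bearing ring stands outside all of these bonds. As drawn, from left to right, this step is an uncatalysed transfer of two hydrogens from an alcohol to a carbonyl group.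

Now the questions. How high is the saddle point? What happens to that height when the kind of energy changes, and what happens when the level changes? Keep these questions apart, and fix a convention before any number is quoted. The level is ωB97M-V/def2-TZVP//B3LYP-D3(BJ)/def2-SVP in the gas phase and the energies are given in electronic energy, unless something else is named; a barrier is counted from the separated molecules. In that convention the calculation gives a 29.6 kcal/mol barrier in electronic energy above the separated molecules at ωB97M-V/def2-TZVP//B3LYP-D3(BJ)/def2-SVP in the gas phase.

Let us walk from one kind of energy to the next, keeping the same saddle point and the same two separated molecules. Zero-point energy comes in with a 27.4 kcal/mol barrier in electronic energy with zero-point energy above the separated molecules at ωB97M-V/def2-TZVP//B3LYP-D3(BJ)/def2-SVP in the gas phase. Enthalpy is the next stop, at a 26.2 kcal/mol barrier in enthalpy above the separated molecules at ωB97M-V/def2-TZVP//B3LYP-D3(BJ)/def2-SVP in the gas phase. The enthalpy of activation is the enthalpy of the saddle point minus that of the separated molecules, the heat taken up at constant pressure in reaching that point. Free energy then stands at a 39.6 kcal/mol barrier in free energy (harmonic, 1 atm) above the separated molecules at ωB97M-V/def2-TZVP//B3LYP-D3(BJ)/def2-SVP in the gas phase. The low modes can be handled after Grimme, and that treatment comes to a 39.8 kcal/mol barrier in free energy (low modes after Grimme, 1 atm) above the separated molecules at ωB97M-V/def2-TZVP//B3LYP-D3(BJ)/def2-SVP in the gas phase. The standard state is one further choice, and here the step shows a 37.7 kcal/mol barrier in free energy (harmonic, 1 M) above the separated molecules at ωB97M-V/def2-TZVP//B3LYP-D3(BJ)/def2-SVP in the gas phase. Its partner among the low-mode numbers is a 37.9 kcal/mol barrier in free energy (low modes after Grimme, 1 M) above the separated molecules at ωB97M-V/def2-TZVP//B3LYP-D3(BJ)/def2-SVP in the gas phase.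

Next, hold the geometries fixed and change the level. Set side by side, on the geometries optimised at B3LYP-D3(BJ)/def2-SVP, the saddle point's and those of the minima on both sides, the barrier in electronic energy above the separated molecules in the gas phase comes to 20.9 kcal/mol at B3LYP-D3(BJ)/def2-SVP, 25.8 kcal/mol at B3LYP-D3(BJ)/def2-TZVP, 28.8 kcal/mol at M06-2X/6-311+G(d,p), 28.5 kcal/mol at ωB97X-D/def2-TZVP and 29.6 kcal/mol at ωB97M-V/def2-TZVP. Each of these can also be read against the geometry's own level. In electronic energy in the gas phase, the change from B3LYP-D3(BJ)/def2-SVP to B3LYP-D3(BJ)/def2-TZVP//B3LYP-D3(BJ)/def2-SVP raises the barrier, counted from the separated molecules, by 4.9 kcal/mol. In electronic energy in the gas phase, the change from B3LYP-D3(BJ)/def2-SVP to M06-2X/6-311+G(d,p)//B3LYP-D3(BJ)/def2-SVP raises the barrier, counted from the separated molecules, by 7.9 kcal/mol. In electronic energy in the gas phase, the change from B3LYP-D3(BJ)/def2-SVP to ωB97X-D/def2-TZVP//B3LYP-D3(BJ)/def2-SVP raises the barrier, counted from the separated molecules, by 7.6 kcal/mol.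

The medium is the last thing varied here. Going from the gas phase to a conductor-like polarizable continuum model of toluene at B3LYP-D3(BJ)/def2-SVP, in electronic energy, raises the barrier, counted from the separated molecules, by 1.2 kcal/mol, and going from the gas phase to the SMD (solvation model based on density) continuum model of toluene at B3LYP-D3(BJ)/def2-SVP, in electronic energy, moves the barrier, counted from the separated molecules, by 0.7 kcal/mol, which counts as about the same. Going from the gas phase to a conductor-like polarizable continuum model of acetonitrile at B3LYP-D3(BJ)/def2-SVP, in electronic energy, raises the barrier, counted from the separated molecules, by 1.9 kcal/mol, and going from the gas phase to the SMD (solvation model based on density) continuum model of acetonitrile at B3LYP-D3(BJ)/def2-SVP, in electronic energy, moves the barrier, counted from the separated molecules, by 1.0 kcal/mol, which counts as about the same.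

Where does the step lead? The path ends with a reaction energy of 9.0 kcal/mol in electronic energy between the minima at the two ends of the path at B3LYP-D3(BJ)/def2-SVP in the gas phase. The same path shows a reaction energy of 7.2 kcal/mol in electronic energy between the minima at the two ends of the path at ωB97M-V/def2-TZVP//B3LYP-D3(BJ)/def2-SVP in the gas phase.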